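Seeing `[CH2:3]=[N+:8]=[N-:5].CN(C)C(=O)[C:4]1=[CH:6]CCC1>>CN(C)C(=O)[C@:4]12CCC[C@H:6]1[CH2:3][N:8]=[N:5]2`, the forecaster reasoned that the dimethylamide group on C4 would make the ring double bond somewhat electron-poor. The step drawn here, read from left to right, is a 1,3-dipolar cycloaddition of a diazo compound to an alkene. Partner A is `[CH2:3]=[N+:8]=[N-:5]`, which bears C3, N5 and N8, and partner B is `CN(C)C(=O)[C:4]1=[CH:6]CCC1`, which bears C4 and C6. Reading the drawing, two bonds form, C3-C6 and N5-C4. C6-C4 drops to a single bond, and C3-N8 drops to a single bond. The product holds a new ring of five atoms, fused to the carbon ring at C4 and C6.

What can be inferred from that drawing alone? The forecaster reasoned that C3 would be the better donor and C6 the better acceptor. It expected C3-C6 to be the tighter contact at the transition state. N5-C4 should stay longer, since it would make C4 a quaternary carbon beside the amide and the ring.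

How high should the barrier be? The forecaster thought a tertiary amide would be a weaker acceptor than an ester. It argued that the substitution at C4 would impede the approach. The amide might also twist partly out of conjugation. Each of these was thought to raise the barrier. The forecaster judged the transition state early, because both forming bonds should still be long and the reactants only slightly distorted.

Each of those claims needs its own test, and the geometry comes before anything else. How long is the carbon-carbon contact at the saddle point? The calculation has C3-C6 measuring 2.19 Å at the transition state. The forecast of 2.20 Å for C3-C6 turned out 0.01 Å too long, which counts as a hit. The contact from the nitrogen end needs the same test, and the optimised structure shows N5-C4 measuring 2.46 Å. The forecast of 2.55 Å for N5-C4 turned out 0.09 Å too long, which counts as a hit. For scale, the finished ring has C3-C6 measuring 1.54 Å at the product end of the path and N5-C4 measuring 1.50 Å.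

A distance is still only a distance, so how much bond is present there? By bond order is meant the Wiberg bond order in the IAO basis, by charge the IAO charge, at B3LYP-D3(BJ)/def2-SVP. The two forming bonds carry a bond order of 0.36 for C3-C6 at the transition state and a bond order of 0.21 for N5-C4. Among the bonds already present, the same structure has a bond order of 1.30 for C3-N8, a bond order of 1.50 for C6-C4 and a bond order of 2.31 for N8-N5. What do those figures amount to on the scale of the whole change? C3-C6 has made 37% of its change in bond order, while N5-C4 has made 22% of its change in bond order. On average the two forming bonds stand at 29% of their change in bond order. As to the look of the saddle point, the blind forecast that the transition state would be early holds: the transition state is early. Is there an intermediate to reckon with? The path has a single stage.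

Two electronic questions remain before the energies. Which pair of frontier orbitals stands closest? The gap from the HOMO of partner A to the LUMO of partner B at B3LYP-D3(BJ)/def2-SVP, 5.8 eV, is larger than the gap from the HOMO of partner B to the LUMO of partner A at B3LYP-D3(BJ)/def2-SVP, 5.0 eV. Where does the charge go? Partner A has given up 0.11 e of charge at the transition state, and partner B has taken up 0.11 e of charge at the transition state.

Now the cost has to be established. What follows is electronic energy at ωB97M-V/def2-TZVP on geometries from B3LYP-D3(BJ)/def2-SVP in the gas phase, with each barrier counted from the separated molecules, wherever nothing else is named. What does it take to bend the two molecules into their shapes at the saddle point? The electronic distortion energy of partner B at B3LYP-D3(BJ)/def2-SVP in the gas phase, 10.3 kcal/mol, is smaller than that of partner A, 15.4 kcal/mol. What comes back once the bent molecules meet? In the calculation there is an electronic interaction energy of -15.6 kcal/mol between the two distorted partners at the transition state at B3LYP-D3(BJ)/def2-SVP in the gas phase. The 15.4 kcal/mol of electronic energy to distort partner A, the 10.3 kcal/mol of electronic energy to distort partner B and the electronic interaction energy of -15.6 kcal/mol between them add up to the barrier of 10.1 kcal/mol in electronic energy above the separated molecules at B3LYP-D3(BJ)/def2-SVP in the gas phase. Where does the step end? It closes with a reaction energy of -40.8 kcal/mol at ωB97M-V/def2-TZVP//B3LYP-D3(BJ)/def2-SVP in the gas phase, in electronic energy, between the separate, relaxed molecules of the two sides. That leaves the question of the climb itself, and the calculation puts it at a barrier of 13.9 kcal/mol at ωB97M-V/def2-TZVP//B3LYP-D3(BJ)/def2-SVP in the gas phase, in electronic energy, above the separated molecules. The blind forecast of 15.5 kcal/mol for the barrier in electronic energy above the separated molecules at ωB97M-V/def2-TZVP//B3LYP-D3(BJ)/def2-SVP in the gas phase turned out 1.6 kcal/mol too high, which counts as a hit.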